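In `C/[N+:3]([O-:8])=[CH:9]/C1CC1.C[C:4](CC#N)=[CH2:5]>>C[N:3]1[O:8][C@:4](C)(CC#N)[CH2:5][C@H:9]1C1CC1` two bonds have to be made, C9-C5 and O8-C4. Nothing is broken outright: C9-N3 drops to a single bond, and C5-C4 drops to a single bond. As drawn, N3, O8, C4, C5 and C9 end up in a five-membered ring. As drawn, from left to right, this step is a 1,3-dipolar cycloaddition of a nitrone to an alkene.

That much can be read off the structures, and a sceptic stops there to ask what remains unknown. How high is the barrier to this step? And what number does each level of theory put on it? The transition state has the exo shape; it and the minima on both sides were optimised at B3LYP-D3(BJ)/def2-SVP, and every other level here is a single point on those geometries.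

Before any number is accepted, its terms have to be plain. Here the level is B3LYP-D3(BJ)/def2-SVP in the gas phase, energies are told in electronic energy and a barrier is measured from the separated molecules, save where something else is named. What does the level of the geometries itself say? The calculation brings a barrier that comes to 6.2 kcal/mol above the separated molecules, in electronic energy at B3LYP-D3(BJ)/def2-SVP in the gas phase. One level answers only for itself, so the single points come next. The first of them yields a barrier that comes to 16.8 kcal/mol above the separated molecules, in electronic energy at B3LYP/6-31G(d)//B3LYP-D3(BJ)/def2-SVP in the gas phase. The next level comes in with a barrier that comes to 10.9 kcal/mol above the separated molecules, in electronic energy at M06-2X/6-311+G(d,p)//B3LYP-D3(BJ)/def2-SVP in the gas phase. Its partner with the other basis set yields a barrier that comes to 13.6 kcal/mol above the separated molecules, in electronic energy at M06-2X/def2-TZVP//B3LYP-D3(BJ)/def2-SVP in the gas phase. The final pair opens with a barrier that comes to 11.9 kcal/mol above the separated molecules, in electronic energy at ωB97X-D/6-311+G(d,p)//B3LYP-D3(BJ)/def2-SVP in the gas phase and closes with a barrier that comes to 14.2 kcal/mol above the separated molecules, in electronic energy at ωB97X-D/def2-TZVP//B3LYP-D3(BJ)/def2-SVP in the gas phase.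

What of the two ends of the step, where the saddle point plays no part? The level of the geometries assigns a reaction energy that comes to -32.7 kcal/mol between the separate, relaxed molecules of the two sides, in electronic energy at B3LYP-D3(BJ)/def2-SVP in the gas phase. The single points, in the same order, begin with a reaction energy that comes to -25.9 kcal/mol between the separate, relaxed molecules of the two sides, in electronic energy at B3LYP/6-31G(d)//B3LYP-D3(BJ)/def2-SVP in the gas phase. Then stand a reaction energy that comes to -37.6 kcal/mol between the separate, relaxed molecules of the two sides, in electronic energy at M06-2X/6-311+G(d,p)//B3LYP-D3(BJ)/def2-SVP in the gas phase and a reaction energy that comes to -34.8 kcal/mol between the separate, relaxed molecules of the two sides, in electronic energy at M06-2X/def2-TZVP//B3LYP-D3(BJ)/def2-SVP in the gas phase. The final pair assigns a reaction energy that comes to -35.4 kcal/mol between the separate, relaxed molecules of the two sides, in electronic energy at ωB97X-D/6-311+G(d,p)//B3LYP-D3(BJ)/def2-SVP in the gas phase and a reaction energy that comes to -33.4 kcal/mol between the separate, relaxed molecules of the two sides, in electronic energy at ωB97X-D/def2-TZVP//B3LYP-D3(BJ)/def2-SVP in the gas phase.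

One question is still open: how far from the reference does each barrier stand, level by level? For the first single point, with B3LYP-D3(BJ)/def2-SVP as the reference, B3LYP/6-31G(d)//B3LYP-D3(BJ)/def2-SVP gives a barrier, counted from the separated molecules, that is 10.6 kcal/mol higher, in electronic energy in the gas phase. Turning to the next pair, with B3LYP-D3(BJ)/def2-SVP as the reference, M06-2X/6-311+G(d,p)//B3LYP-D3(BJ)/def2-SVP gives a barrier, counted from the separated molecules, that is 4.7 kcal/mol higher, in electronic energy in the gas phase. Its second member answers in the same terms: with B3LYP-D3(BJ)/def2-SVP as the reference, M06-2X/def2-TZVP//B3LYP-D3(BJ)/def2-SVP gives a barrier, counted from the separated molecules, that is 7.4 kcal/mol higher, in electronic energy in the gas phase. Then comes the final pair, where with B3LYP-D3(BJ)/def2-SVP as the reference, ωB97X-D/6-311+G(d,p)//B3LYP-D3(BJ)/def2-SVP gives a barrier, counted from the separated molecules, that is 5.7 kcal/mol higher, in electronic energy in the gas phase. For the closing level, with B3LYP-D3(BJ)/def2-SVP as the reference, ωB97X-D/def2-TZVP//B3LYP-D3(BJ)/def2-SVP gives a barrier, counted from the separated molecules, that is 8.0 kcal/mol higher, in electronic energy in the gas phase.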